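How high is the barrier of the step `[C@@H]1([C@H]2SCC=C([C@](OCC(F)(F)F)([NH2+:6]CCC)[O-:1])N2C1=O)NC(=O)Cc1csc2c1cccc2.c1ccc[nH:10][c:5]1=[O:8]>>[C@@]([OH:1])(C1N2C([C@@H](NC(=O)Cc3c4c(cccc4)sc3)[C@H]2SCC=1)=O)(OCC(F)(F)F)[NH:6]CCC.[OH:8][c:5]1[n:10]cccc1`, and how long are O1-H10 and N6-H6 at its transition state?

The forecaster could see the structures, the bonds that change, the level, the medium and what was asked; it could see no number of the calculation. The change drawn is a proton relay via 2-pyridone which converts a zwitterionic tetrahedral adduct into the neutral one. In the substrate N6 bears a positive formal charge and O1 a negative one, and both atoms are bonded to the same tetrahedral carbon. In the pyridone H10 sits on N10, and O8 is the carbonyl oxygen on C5. In the products the former H10 sits on O1 and the former H6 on O8: O1-H10 and H6-O8 form, while N6-H6 and N10-H10 break.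

The forecaster reasoned that the separated charges of the substrate would be very costly. It mistakenly judged the oxyanion at O1 to be a far stronger base than the deprotonated pyridone nitrogen; with ammonium and trifluoroethoxy groups on its carbon, O1 is the weaker base. It assumed that the heavy atoms would need to shift only slightly. It expected the barrier to be mainly the cost of stretching N6-H6 and N10-H10. It reasoned that H10 moving onto O1 would quench the oxyanion, so the transfer of H10 should be the more advanced one. It thought that O8 would become basic only once the pyridone had begun to lose H10. It expected H10 to be roughly shared between N10 and O1. It expected N6-H6 to be stretched only slightly from its normal length.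

OrbMol v2 (a neural network potential) provided both geometries and energies. Barriers start from the minimum on the reactant side, in gas-phase electronic energy, unless said otherwise; in that minimum the molecules form a single complex. This step has a 5.8 kcal/mol barrier. The blind guess of 3.0 kcal/mol for the barrier ended up 2.8 kcal/mol too low. The path was traced from a single starting conformer.

Next come the bonds of the pyridone. The reactant has an N10-H10 length of 1.05 Å in the path's first minimum, and the transition state has an N10-H10 separation of 1.39 Å at the saddle point. At the oxygen of the pyridone, the product has H6-O8 measuring 1.00 Å in the path's last minimum, and the transition state has H6-O8 at 1.46 Å at the saddle point. The bond orders are Wiberg's, from GFN2-xTB. The saddle point of this ring shows an N10-H10 bond order of 0.32 at the transition state, an H6-O8 bond order of 0.21 and an O8-C5 bond order of 1.37.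

On the substrate side, the oxygen O1 comes up for inspection. The saddle point carries an O1-H10 bond order of 0.54. The product has an O1-H10 length of 0.99 Å at the product end, and the transition state has O1-H10 measuring 1.12 Å at the saddle point. The guess of 1.25 Å for O1-H10 was 0.13 Å too long.

The remaining bond is the one at the ammonium nitrogen. The saddle point shows an N6-H6 bond order of 0.67. The reactant has an N6-H6 separation of 1.04 Å at the path's reactant end, and the transition state has N6-H6 of length 1.11 Å in the transition structure. The forecast of 1.12 Å for N6-H6 turned out 0.01 Å too long. The potential imitates ωB97M-V/def2-TZVPD. To agree with DFT on like steps, the energy of the saddle point was lowered by three tenths of a kcal/mol.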